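`[BH3-:6][NH3+:1].CC(C)/[CH:7]=[N:8]/C`

A methyl group on N8, an isopropyl group on C7, and hydrogens alone on B6 and N1 beside their bond to each other: these are the groups at the reacting atoms of `[BH3-:6][NH3+:1].CC(C)/[CH:7]=[N:8]/C>>[BH2:6][NH2:1].CC(C)[CH2:7][NH:8]C`. The step drawn here, read from left to right, is a transfer of two hydrogens from an amine borane to an imine.

What stands on the left? The amine borane `[BH3-:6][NH3+:1]` has B6 bonded to N1, with a formal minus charge on B6 and a formal plus charge on N1. B6 carries H6 and two further hydrogens; N1 carries H1 and two further hydrogens. The imine `C/[N:8]=[CH:7]/C(C)C` has a double bond between C7 and N8, and C7 carries one hydrogen beside its isopropyl group.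

What stands on the right? In `[BH2:6][NH2:1]`, B6 is bonded to N1, neither has a formal charge, and each carries two hydrogens. The amine `C[NH:8][CH2:7]C(C)C` has two hydrogens on C7 and one hydrogen on N8 beside its methyl group.

Which bonds differ between the two sides? On the product side H1-N8 and H6-C7 are new; H1-N1 and B6-H6 are gone. C7-N8 drops to a single bond.

The energies are electronic, in the gas phase; a reaction energy is the difference between the separate, relaxed molecules of the two sides; the geometries come from B3LYP-D3(BJ)/def2-SVP and stay the same at both levels. At M06-2X/def2-TZVP this step's reaction energy is -28.3 kcal/mol; at ωB97M-V/def2-TZVP it is -27.2 kcal/mol; that is a shift of +1.1 kcal/mol. Among the 127 steps counted for this class, shifts run from +0.8 kcal/mol to +1.6 kcal/mol in eight cases of ten, with a median of +1.2 kcal/mol; among those counted, this step lies inside that span. On a further step of the class, the class's rule gives its reaction energy at ωB97M-V/def2-TZVP as the one at M06-2X/def2-TZVP plus 1.2 kcal/mol, allowing 0.4 kcal/mol, that span's farthest reach from its median; the margin tells how well the one level can stand in for the other in this class, not how accurate either is. Worked on this step, -28.3 kcal/mol plus 1.2 kcal/mol makes -27.1 kcal/mol; the calculation at ωB97M-V/def2-TZVP has -27.2 kcal/mol, 0.1 kcal/mol away, inside the margin.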